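In `C[CH:9]([CH3:7])[S@:1](c1ccc(OC(F)(F)F)cc1)=[O:4]>>C[CH:9]=[CH2:7].FC(F)(F)Oc1ccc([S:1][OH:4])cc1`, three bonds are to be made or broken: H7-O4 forms, while H7-C7 and C9-S1 break. The step drawn here, read from left to right, is a sulfoxide syn elimination. The reactant `C[CH:9]([CH3:7])[S@@:1](=[O:4])c1ccc(OC(F)(F)F)cc1` is one neutral molecule, and all the reacting atoms lie within it. Its sulfur atom S1 is drawn with three substituents: O4, joined to it by a double bond; C9, the central carbon of an isopropyl group; and a carbon of a benzene ring. S1 is drawn as a stereocentre with a specified configuration. The benzene ring carries a trifluoromethoxy group para to S1. C9 bears one hydrogen atom, an unlabelled methyl group and the methyl carbon C7. C7 bears H7 and two further hydrogen atoms. O4 is bonded to S1 alone and has no hydrogen. The hydrogen that is transferred therefore starts on a neighbour of C9, and the oxygen that receives it stands on the other neighbour of C9 that takes part in the step. Two molecules emerge. In propene, `[CH2:7]=[CH:9]C`, C7-C9 rises to a double bond, C7 is now a methylene end, and C9 bears one hydrogen atom and the unlabelled methyl group. In the sulfenic acid `[OH:4][S:1]c1ccc(OC(F)(F)F)cc1`, O4 bears the former H7 and is singly bonded to S1.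

Barriers from the reactant at its lowest located minimum, in electronic energy, in the gas phase, on geometries optimised at B3LYP-D3(BJ)/def2-SVP. This step's barrier is 33.7 kcal/mol at M06-2X/def2-TZVP and 34.9 kcal/mol at ωB97M-V/def2-TZVP: it moves by +1.2 kcal/mol. Of its class 121 steps are computed alike: for them that move has a median of +1.5 kcal/mol, and eight of ten lie between +1.0 kcal/mol and +1.8 kcal/mol: this step lies inside that span. The class's median added to the barrier at M06-2X/def2-TZVP estimates the barrier at ωB97M-V/def2-TZVP for a next step computed alike, 0.5 kcal/mol being the allowance: the sum lay that near in eight of ten or more of the steps counted. Before anything is added, this step's two barriers stand 1.2 kcal/mol apart; the class's median added gives a sum of 35.2 kcal/mol, 0.3 kcal/mol away: within the allowance. This step is itself among the 121 steps counted.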